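Five atoms form the ring in which the bonds change at the transition state of `CC(=O)[C:3]#[N+:8][O-:7].FC(F)(F)[C:1]#[CH:2]>>CC(=O)[c:3]1[n:8][o:7][c:1](C(F)(F)F)[cH:2]1`. Read it the way a synthetic chemist reads any ring closure: count the atoms, then see what each end has to do. Three of the five come from the nitrile oxide `CC(=O)[C:3]#[N+:8][O-:7]`: the carbon C3, the nitrogen N8 and the oxygen O7, chained in that order. The other two come from the alkyne `[CH:2]#[C:1]C(F)(F)F`: C1 and C2.

Take the nitrile oxide as drawn. C3 carries the acetyl group and is tied to N8 by a triple bond, N8 bears the formal positive charge, and O7, the end atom of the chain, bears the formal negative charge. In the alkyne, C1 carries the trifluoromethyl group, C2 carries the one hydrogen, and a triple bond joins them. The alkyne has two different ends, so two orientations are open to the pair. The product `CC(=O)c1cc(C(F)(F)F)on1` shows the one drawn here, with the oxygen on the carbon that holds the trifluoromethyl group.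

Walk round the product ring: C3, N8, O7, C1, C2, then back to C3. The product is an isoxazole, a ring of five atoms as drawn. C3-C2 forms and O7-C1 forms, two new bonds in the same step, and none breaks. C3-N8 drops to a double bond, and C2-C1 drops to a double bond as well. The formal charges on N8 and O7 are gone in the product.

No structure was relaxed in a solvent: each number there rests on single points at the gas-phase geometries and is set against the gas phase; energies are electronic, at B3LYP-D3(BJ)/def2-SVP, the barrier counted from the complex of the two partners; 0.5 kcal/mol or less counts as about the same. The calculation gives a barrier of 11.8 kcal/mol in the gas phase for this ring closure. In the conductor-like model acetonitrile raises the barrier by 0.1 kcal/mol and toluene raises it by 0.1 kcal/mol: both count as about the same as in the gas phase. In SMD acetonitrile raises the barrier by 0.1 kcal/mol and toluene raises it by 0.3 kcal/mol: both count as about the same as in the gas phase. Which of the two continuum models is used, the conductor-like one or SMD, moves the barrier by no more than 0.5 kcal/mol for either solvent. The acetyl group stays on C3 and the trifluoromethyl group stays on C1 from the partners through to the product. The charges are IAO charges. The labelled atoms are C3, N8 and O7 of the nitrile oxide and C1 and C2 of the alkyne, where C3-C2 and O7-C1 form and C3-N8 and C2-C1 each drop to a double bond. Signs aside, the labelled atoms bear 0.20 e less charge at the transition state than at the reactant end of the path. Of every 100 steps computed alike whose labelled atoms bear over 0.10 e less charge, signs aside, at the transition state, acetonitrile in the conductor-like model lowers the barrier in 31, leaves it about the same in 36 and raises it in 33: this step is one of the 36 with about the same barrier; in SMD acetonitrile leaves this step's barrier about the same.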